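`N#C[C:11]1=[C:4](C#N)[C@H:2]2[CH2:10][CH2:5][C@@H:3]1[CH:6]=[C:7]2C1CCC1`

C2-C10 and C3-C5 are the bonds to look for in the drawing: `N#C[C:11]1=[C:4](C#N)[C@H:2]2[CH2:10][CH2:5][C@@H:3]1[CH:6]=[C:7]2C1CCC1>>N#C[c:11]1[c:4](C#N)[cH:2][c:7](C2CCC2)[cH:6][cH:3]1.[CH2:10]=[CH2:5]`. The step drawn here, read from left to right, is a retro-Diels-Alder loss of an alkene from a bicyclooctadiene to an arene. The molecule on the left is a six-membered ring of C2, C4, C11, C3, C6 and C7, bridged across C2 and C3 by the two-carbon link of C10 and C5. Its ring holds the double bonds C4-C11 and C6-C7. The right side has two separate molecules. One is a benzene ring with cyano groups on the neighbouring carbons C4 and C11 and a cyclobutyl group on C7. The other is ethene, made of C10 and C5. C2-C10 and C3-C5 break, and the two-carbon link leaves the ring. No pair of separate atoms gets joined by a new bond. C5-C10, drawn single on the left, rises to a double bond in ethene. C2-C4, C2-C7, C3-C11 and C3-C6, drawn single on the left, gain double-bond character in the benzene ring. C4-C11 and C6-C7, drawn double on the left, are benzene ring bonds on the right. C2 and C3 each carry one hydrogen, and they are the stereocentres of the left side. The right side has no stereocentre. C10 and C5 are methylene carbons with no substituent. The cyclobutyl group stands on C7, a ring neighbour of C2. C6, the matching ring neighbour of C3, carries a hydrogen. The two reaction energies told here are taken between the separate, relaxed molecules of the two sides, as the product side's energy less the reactant side's; throughout this class one molecule becomes two; geometries, harmonic frequencies and energies are all computed at B3LYP-D3(BJ)/def2-SVP in the gas phase. The correction of this step is -4.8 kcal/mol: its reaction energy is 4.4 kcal/mol in electronic energy and -0.4 kcal/mol with zero-point energy. Zero-point energy is what vibrations hold even at absolute zero; one molecule ends as two, so some vibrations have turned into free motion, and the product side holds less zero-point energy. Leaving the class aside and counting all 8,144 computed steps in which one molecule becomes two, none larger than 24 non-hydrogen atoms, the correction has a median of -3.8 kcal/mol, and four in five lie between -5.0 kcal/mol and -2.4 kcal/mol; where no class is known, take 3.8 kcal/mol off the electronic reaction energy and keep a margin of 1.4 kcal/mol. Within the class, over 149 counted steps, the correction has its median at -4.4 kcal/mol; -4.9 kcal/mol to -3.6 kcal/mol holds four of five; this step lies inside that range. On a further step of the class the estimate of the reaction energy with zero-point energy is its electronic reaction energy less 4.4 kcal/mol, give or take 0.8 kcal/mol, that range's farthest reach from its median; both margins are on the correction between the two kinds of energy, neither on the level's own error. Here the rule by the count of molecules yields 0.6 kcal/mol and the calculation -0.4 kcal/mol: a gap of 1.0 kcal/mol, inside that rule's margin of 1.4 kcal/mol. With the class's median instead, 4.4 kcal/mol less 4.4 kcal/mol makes 0.0 kcal/mol, 0.4 kcal/mol away from the computed -0.4 kcal/mol, inside the class's margin of 0.8 kcal/mol; of the two the class's rule lands nearer.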